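The reactant `C[c:7]1[c:9](O)o[cH:2][c:1]1N` is a five-membered ring of four carbon atoms and one oxygen atom. C9 carries a hydroxy group and is bonded to the ring oxygen; C2 carries a hydrogen atom and is bonded to the same oxygen on its other side. C7 bears a methyl group and C1 an amino group. In the product `C[C:7]1=[C:1](N)[C@@H:2]2O[C@@:9]21O` the new bond C9-C2 forms across the ring. C9, C2 and the oxygen atom then make up a three-membered ring, while C9, C7, C1 and C2 make up a four-membered ring fused to it. As drawn, no bond breaks. The double bonds are redrawn: C9-C7 drops to a single bond, C1-C7 rises to a double bond, and C1-C2 drops to a single bond. The reacting atoms C2 and C9 at the transition state form a ring of three atoms with the bridging oxygen.

From the structures alone the forecaster expected a costly step. The forecaster reasoned that the ring would give up its cyclic stabilization and that two small fused rings would have to be paid for as well. It reasoned that the hydroxy and amino groups would stabilize the reactant and would make C9 and C2 reluctant to approach each other. The forecaster argued that C9 and C2 would have to rehybridize heavily for the new bond to be worth anything, so the transition state should be late. The forecaster held that one bond formed and none broken should leave no room for an intermediate or a hidden second event, so the path should run in one stage.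

Two conventions are needed to follow the path. For the energies, what follows is electronic energy at B3LYP-D3(BJ)/def2-SVP in the gas phase wherever nothing else is named, with each barrier counted from the minimum at the reactant end of the path. For the bonding, the bond orders are of Wiberg's kind, in the IAO basis and the charges are IAO charges.

The quantity to watch is the separation of C9 and C2, the two neighbours of the ring oxygen. Near the reactant end of the bond-changing stretch the calculation gives this situation: 4% into the stretch of the path in which the bonds change, the electronic energy at B3LYP-D3(BJ)/def2-SVP in the gas phase stands at 75.8 kcal/mol above the minimum at the reactant end of the path; C9-C2 is 2.07 Å long (bond order 0.17). Where does the top of the path lie? According to the calculation, the transition state lies at 41% of the stretch of the path in which the bonds change. The new bond can be located on the same scale: C9-C2 is half changed at 43% of that stretch. On the position of the saddle point, the blind forecast that the transition state would be late does not hold: judged by how far the bond changes have come, the transition state is central.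

Beyond the top the three-membered ring is the thing to look at again. Toward the product end, 76% into the stretch of the path in which the bonds change, the electronic energy at B3LYP-D3(BJ)/def2-SVP in the gas phase stands at 73.7 kcal/mol above the minimum at the reactant end of the path; C9-C2 is 1.63 Å long (bond order 0.78). On the shape of the path, the blind forecast that the path would run in one stage holds: the path has a single stage.

The height remains. For the path itself the calculation gives a barrier of 80.6 kcal/mol in electronic energy above the minimum at the reactant end of the path at B3LYP-D3(BJ)/def2-SVP in the gas phase. A single-point energy on the same geometries gives a barrier of 78.3 kcal/mol in electronic energy above the minimum at the reactant end of the path at ωB97M-V/def2-TZVP//B3LYP-D3(BJ)/def2-SVP in the gas phase. On the height, the blind forecast of 60.0 kcal/mol for the barrier in electronic energy above the minimum at the reactant end of the path at B3LYP-D3(BJ)/def2-SVP in the gas phase came out 20.6 kcal/mol too low.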